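`[CH2:7]=[O+:9][O-:8].CC(=O)OC[CH:6]=[C:4](C)C`

What sits on the atoms that react? On C4 you find two methyl groups, on C6 one hydrogen and the acetoxymethyl group, on C7 two hydrogens. You can read all of that off the drawing: `[CH2:7]=[O+:9][O-:8].CC(=O)OC[CH:6]=[C:4](C)C>>CC(=O)OC[C@@H:6]1[O:8][O:9][CH2:7][C:4]1(C)C`. As drawn, from left to right, this step is a 1,3-dipolar cycloaddition of a carbonyl oxide to an alkene. What stands on the left? One partner is the carbonyl oxide `[CH2:7]=[O+:9][O-:8]`, a chain of three heavy atoms: C7 is doubly bonded to O9, which bears the formal positive charge, and O9 is singly bonded to O8, which bears the formal negative charge. The other partner is the alkene `CC(=O)OC[CH:6]=[C:4](C)C`, with its double bond between C4 and C6. And on the right? You have one neutral molecule, `CC(=O)OC[C@@H:6]1[O:8][O:9][CH2:7][C:4]1(C)C`, with a five-membered ring that runs C4, C6, O8, O9, C7 and back to C4. Which bonds are new? C7-C4 forms, and O8-C6 forms. What becomes of the two double bonds? C7-O9 drops to a single bond, and C4-C6 drops to a single bond. Is any link between two atoms gone altogether? In the drawing, none is. The formal charges on O9 and O8 are gone. C4 now has four carbon neighbours, and C6 is drawn with a defined configuration. Both levels are run on one set of geometries, from B3LYP-D3(BJ)/def2-SVP; electronic energies in the gas phase are used throughout; a reaction energy is the difference between the separate, relaxed molecules of the two sides. This step's reaction energy reads -65.5 kcal/mol at B3LYP-D3(BJ)/def2-SVP and -69.1 kcal/mol at ωB97M-V/def2-TZVP, a shift of -3.6 kcal/mol. In this class, with 241 steps counted, shifts run from -5.1 kcal/mol to -3.0 kcal/mol in eight cases of ten, with a median of -4.2 kcal/mol; this step, one of those counted, lies inside that span. For a further step in this class, take 4.2 kcal/mol off its reaction energy at B3LYP-D3(BJ)/def2-SVP to estimate the one at ωB97M-V/def2-TZVP; the margin is 1.2 kcal/mol (how far the span above reaches from its median); it is the shift's spread that the margin measures: how near either level comes to the true value is another matter. Worked on this step, -65.5 kcal/mol less 4.2 kcal/mol makes -69.7 kcal/mol; the calculation at ωB97M-V/def2-TZVP has -69.1 kcal/mol, 0.6 kcal/mol away, inside the margin.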